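The reactant `COC(=O)O[C:2]1=[C:1](C)[C:6](=[O:5])[C:3](=[O:9])[O:7]1` carries a methyl carbonate group, through its oxygen, on C2 and a methyl group on C1; the ring neighbours are O7 at C2 and the ketone carbon C6 at C1. Its one ring has five members, four carbons and one oxygen. The reaction as drawn is `COC(=O)O[C:2]1=[C:1](C)[C:6](=[O:5])[C:3](=[O:9])[O:7]1>>COC(=O)O[C:2]([C:1](C)=[C:6]=[O:5])=[O:7].[C-:3]#[O+:9]`. The step drawn here, read from left to right, is a loss of carbon monoxide from a furan-2,3-dione to an alpha-oxoketene. On the reactant side, C3 is a carbonyl carbon bearing O9, bonded to the ring oxygen O7 and to C6, and C6 carries O5. C2 and C1 share the double bond of the ring. On the product side stand two molecules. One is `COC(=O)O[C:2]([C:1](C)=[C:6]=[O:5])=[O:7]`, an open chain in which C2 bears the carbonate oxygen, O7 and C1, and C1 bears its methyl group and C6. The other is carbon monoxide, `[C-:3]#[O+:9]`, made up of C3 and O9 alone, with a formal negative charge on C3 and a formal positive charge on O9. Two bonds break: O7-C3 and C3-C6. No pair of atoms that stands apart in the reactant is bonded in the products. O7-C2 rises to a double bond, giving a carbonyl group at C2. C6-C1 rises to a double bond, and C1-C2 drops to a single bond. C3-O9, double in the ring, is a triple bond in carbon monoxide. The geometries come from B3LYP-D3(BJ)/def2-SVP and stay the same at both levels; the comparison is of electronic energies in the gas phase; reaction energies are differences between the separate, relaxed molecules of the two sides. At B3LYP-D3(BJ)/def2-SVP this step's reaction energy is 11.3 kcal/mol; at ωB97M-V/def2-TZVP it is 4.8 kcal/mol: the reaction energy shifts by -6.5 kcal/mol. For this class (350 counted steps), the median shift is -8.0 kcal/mol, with eight of ten between -8.7 kcal/mol and -6.3 kcal/mol; this step is among those counted and lies inside that span. With a further step of this class in hand, take 8.0 kcal/mol off its reaction energy at B3LYP-D3(BJ)/def2-SVP to estimate the one at ωB97M-V/def2-TZVP; 1.7 kcal/mol is the margin, that span's farthest reach from its median; what the margin covers is the shift's spread among the counted steps, not the error of either level. This step by the rule: 11.3 kcal/mol less 8.0 kcal/mol comes to 3.3 kcal/mol; at ωB97M-V/def2-TZVP the calculation gives 4.8 kcal/mol, 1.5 kcal/mol away, inside the margin.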